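`CC(C)/[CH:9]=[S+:1]/[O-:8].c1cc([CH:7]=[CH2:2])co1`

Five atoms make up the ring in which the bonds change: C9, S1 and O8 from one molecule, C7 and C2 from the other. Trust nothing yet; read the drawing. The reaction as drawn is `CC(C)/[CH:9]=[S+:1]/[O-:8].c1cc([CH:7]=[CH2:2])co1>>CC(C)[C@H:9]1[S:1][O:8][CH2:2][C@@H:7]1c1ccoc1`.

As drawn, from left to right, this step is a 1,3-dipolar cycloaddition of a sulfine (a thiocarbonyl oxide) to an alkene.

Now the atoms, one by one. In `CC(C)/[CH:9]=[S+:1]/[O-:8]` the carbon C9 carries an isopropyl group and one hydrogen, and it is joined by a double bond to S1, which carries the formal positive charge. O8 is bonded to S1 and carries the formal negative charge. In `[CH2:2]=[CH:7]c1ccoc1` the carbon C7 stands on the furan ring and carries a double bond to the methylene end C2. The drawing of `CC(C)[C@H:9]1[S:1][O:8][CH2:2][C@@H:7]1c1ccoc1` demands two new bonds: C9-C7 forms and O8-C2 forms. That closes the ring, with S1 bonded to both C9 and O8 and the furan ring now on C7. C9-S1 drops to a single bond. C7-C2 drops to a single bond. The isopropyl group stays on C9 and the furan ring stays on C7. Each new bond joins an end of one molecule to an end of the other: C9 goes with C7, O8 with C2.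

The drawing says this much. Energies and distances come from the calculation, and two conventions govern them. The level is B3LYP-D3(BJ)/def2-SVP in the gas phase and the energies are given in electronic energy, unless something else is named; a barrier is counted from the complex of the two partners. By bond order is meant the Wiberg bond order in the IAO basis, by charge the IAO charge.

Take C9 and C7, then O8 and C2: how far apart do they stand, and how high is the energy, near the start of the stretch in which the bonds change? 1% into the stretch of the path in which the bonds change, the electronic energy at B3LYP-D3(BJ)/def2-SVP in the gas phase stands at 8.3 kcal/mol above the complex of the two partners; C9-C7 is 2.76 Å long (bond order 0.05), O8-C2 is 2.56 Å long (0.07).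

The saddle point of this path is an exo transition state. Where on the path does it lie? The transition state lies at 49% of the stretch of the path in which the bonds change.

How high does it stand? The climb comes out as an 18.6 kcal/mol barrier in electronic energy above the complex of the two partners at B3LYP-D3(BJ)/def2-SVP in the gas phase. On the same geometry, a second level gives a 26.0 kcal/mol barrier in electronic energy above the complex of the two partners at ωB97M-V/def2-TZVP//B3LYP-D3(BJ)/def2-SVP in the gas phase.

Then the bond orders: how far have the two forming bonds come at the transition state? The two forming bonds have made 38% of their change in bond order at the transition state, on average: by that measure (under 40% early, over 60% late) it is early; where it lies on the way, in per cent of the stretch, is another measure. The path runs in one stage.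

Check the atoms themselves. What separates C9 from C7, and O8 from C2, at the transition state? 49% into the stretch of the path in which the bonds change, the electronic energy at B3LYP-D3(BJ)/def2-SVP in the gas phase stands at 18.6 kcal/mol above the complex of the two partners; C9-C7 is 2.30 Å long (bond order 0.34), O8-C2 is 2.03 Å long (0.40).

The point at 49% of that stretch is not the path's end: its energy stands 50.8 kcal/mol above the minimum at the product end of the path. The calculation gives a -32.2 kcal/mol reaction energy in electronic energy between the minima at the two ends of the path at B3LYP-D3(BJ)/def2-SVP in the gas phase. Oxidised sulfur needs a larger basis than def2-SVP. This step's reaction energy is better taken from ωB97M-V/def2-TZVP, which on the same geometries gives -27.8 kcal/mol.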